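`C1COC(/[CH:9]=[S+:2]/[O-:1])O1.FC(F)(F)[C:4]#[CH:7]`

Start with what the drawing gives you. One partner has a carbon, C9, double-bonded to S2, and S2 carries O1, with a formal plus charge on sulfur and a formal minus charge on oxygen. Besides its one hydrogen, C9 carries a five-membered ring holding two oxygens, attached through the ring carbon that sits between those oxygens. The other partner is an alkyne. C4 carries the trifluoromethyl group, and C7 is the terminal carbon with its hydrogen. The reaction as drawn is `C1COC(/[CH:9]=[S+:2]/[O-:1])O1.FC(F)(F)[C:4]#[CH:7]>>FC(F)(F)[C:4]1=[CH:7][O:1][S:2][C@H:9]1C1OCCO1`.

As drawn, from left to right, this step is a 1,3-dipolar cycloaddition of a sulfine (a thiocarbonyl oxide) to an alkyne.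

Now read the two sides against each other. Note which way round the alkyne is drawn: C4, the carbon with the trifluoromethyl group, bonds to C9, and the terminal carbon C7 bonds to O1. C9-C4 and O1-C7 are the two new bonds. C9-S2 drops to a single bond, and C4-C7 drops to a double bond. C9, S2, O1, C7 and C4 make up a ring of five atoms in the drawn product, and the formal charges are gone from it. The ring with the two oxygens and the trifluoromethyl group come through unchanged, and they end up on neighbouring ring atoms, C9 and C4. Both hydrogens stay where they were.

That leaves three things the drawing cannot tell you. Where along the path does the transition state lie? How high is it? And do the two new bonds change together or one after the other?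

What follows is electronic energy at B3LYP-D3(BJ)/def2-SVP in the gas phase wherever nothing else is named, with each barrier counted from the complex of the two partners. Bond orders are Wiberg bond orders in the IAO basis.

The place to look is the two gaps that have to close, C9 to C4 and O1 to C7. 25% into the stretch of the path in which the bonds change, the electronic energy at B3LYP-D3(BJ)/def2-SVP in the gas phase stands at 12.5 kcal/mol above the complex of the two partners; C9-C4 is 2.46 Å long (bond order 0.15), O1-C7 is 2.22 Å long (0.19).

Next, the top of the path. The transition state comes at 39% of the stretch of the path in which the bonds change. Judged by how far the bond changes have come, the transition state is early. The climb to it comes to a barrier of 14.6 kcal/mol in electronic energy above the complex of the two partners at B3LYP-D3(BJ)/def2-SVP in the gas phase. Beside that stands a barrier of 22.2 kcal/mol in electronic energy above the complex of the two partners at ωB97M-V/def2-TZVP//B3LYP-D3(BJ)/def2-SVP in the gas phase.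

Now the two new bonds at that same point. There, at the transition state, O1-C7 and C9-C4 are about equally far along. And where does each new bond reach the middle of its change? C9-C4 is half changed at 53% of the stretch of the path in which the bonds change, and O1-C7 is half changed at 54% of that stretch. The path has a single stage.

Beyond the transition state, look again at the two gaps and their bond orders. 74% into the stretch of the path in which the bonds change, the electronic energy at B3LYP-D3(BJ)/def2-SVP in the gas phase stands at 11.3 kcal/mol below the complex of the two partners; C9-C4 is 1.95 Å long (bond order 0.78), O1-C7 is 1.62 Å long (0.88). At 74% of that stretch the path is not yet at its end: the energy there lies 57.9 kcal/mol above the minimum at the product end of the path. The path as a whole carries a -69.2 kcal/mol reaction energy in electronic energy between the minima at the two ends of the path at B3LYP-D3(BJ)/def2-SVP in the gas phase. Oxidised sulfur needs a larger basis than def2-SVP. This step's reaction energy is better taken from ωB97M-V/def2-TZVP, which on the same geometries gives -58.6 kcal/mol.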